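`N#C/[CH:6]=[CH:9]/[CH2:3][B:8](Cl)Cl>>N#C[C@H:6]([CH:9]=[CH2:3])[B:8](Cl)Cl`

`N#CC/[CH:6]=[CH:9]/[CH2:3][B:8](Cl)Cl>>N#CC[C@H:6]([CH:9]=[CH2:3])[B:8](Cl)Cl`

Taken from left to right as drawn, each of the two reactions is a 1,3-borotropic shift of an allylboron compound.

The single change between the two structures is the group on C6: a cyano group in the cyano member, and a cyanomethyl group in the cyanomethyl member, where a methylene carbon stands between C6 and the cyano group. On the left-hand side of each reaction, boron B8 with its two chlorine atoms is bonded to the methylene carbon C3, C3 is singly bonded to C9, and C9 is doubly bonded to C6. On the right-hand side, B8 is bonded to C6, and C3 is the terminal carbon of an alkene. The new bond is B8-C6, and B8-C3 is lost. C3-C9 rises to a double bond, and C9-C6 drops to a single bond. The changed group stands on C6 on both sides, directly on an atom whose bonds change: an alkene carbon on the left, the boron-bearing carbon on the right.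

What is compared throughout is the electronic reaction energy in the gas phase; reaction energies are ranked with their signs, the more negative being the lower, and not ranked at 1.0 kcal/mol or less apart; at neither level is a structure relaxed again: reactants and products stand as optimised at B3LYP-D3(BJ)/def2-SVP; for both members the reaction energy is taken between the reactant and the product, each at its lowest located minimum, right-hand side less left-hand side.

The reaction energies at M06-2X/def2-TZVP are 4.4 kcal/mol (the cyano member) and 2.2 kcal/mol (the cyanomethyl member); the difference comes to 2.2 kcal/mol, and the lower value belongs to the cyanomethyl member.

For the reaction energy at ωB97M-V/def2-TZVP the calculation returns 4.3 kcal/mol for the cyano member and 2.2 kcal/mol for the cyanomethyl member: a difference of 2.1 kcal/mol, and the cyanomethyl member lies lower.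

Run the cyanomethyl member's reaction forwards and the cyano member's backwards, on paper: the energy of that exchange is the cyanomethyl member's reaction energy less the cyano member's.

Between M06-2X/def2-TZVP and ωB97M-V/def2-TZVP the shifts in reaction energy are -0.1 kcal/mol for the cyano member, 0.0 kcal/mol for the cyanomethyl member: the difference goes from -2.2 kcal/mol to -2.1 kcal/mol, a change of 0.1 kcal/mol.

In this class, where 130 pairs of 95 reactions are counted, signs aside, the median is 0.4 kcal/mol for a reaction energy's shift and 0.6 kcal/mol for a difference's change, and 1.0 kcal/mol bounds the change in eight pairs out of ten; a lower member can be named at M06-2X/def2-TZVP in 99 pairs: at ωB97M-V/def2-TZVP the same member is lower in 95, the other in none, and the call is too close in 4; this pair is one of the pairs counted for the class.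

Given a further pair from this class, the difference at ωB97M-V/def2-TZVP can be put equal to the one at M06-2X/def2-TZVP, a rule that is off by 1.0 kcal/mol or less eight times out of ten; in 95 of the 99 ranked pairs the lower member stays the same; in this class one reaction energy alone shifts no more than a difference changes: 0.4 kcal/mol against 0.6 kcal/mol in the median; whether either level is right in itself, these counts do not say.

For this pair the rule is off by 0.1 kcal/mol, a miss within the 1.0 kcal/mol that covers eight pairs in ten; at M06-2X/def2-TZVP as at ωB97M-V/def2-TZVP, the lower reaction energy belongs to the cyanomethyl member.

How often such an estimate holds was counted on some computed cases of the class; for further cases it may hold less often.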